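`C[c:3]1[n:7][n:1][n:5](-c2ccc(-c3c(F)c(F)c(F)c(F)c3F)cc2)[n:9]1`

A methyl group sits on C3, and N5 carries an aryl group: a phenyl ring that bears a pentafluorophenyl group. N9 stands between C3 and N5, while N7 and N1 carry no substituent. The reactant holds a five-membered ring of four nitrogen atoms and one carbon atom. The step is drawn as `C[c:3]1[n:7][n:1][n:5](-c2ccc(-c3c(F)c(F)c(F)c(F)c3F)cc2)[n:9]1>>C[C:3]#[N+:9][N-:5]c1ccc(-c2c(F)c(F)c(F)c(F)c2F)cc1.[N:7]#[N:1]`. The step drawn here, read from left to right, is a loss of dinitrogen from a 2,5-disubstituted tetrazole to a nitrile imine. C3-N7 and N5-N1 break. On the right, N7 and N1 have left as a molecule of their own, and N5 keeps the aryl group with a formal negative charge. N9 carries a formal positive charge and stands triply bonded to C3.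

What would one expect from these structures alone? The forecaster reasoned that the stabilised ring would have to be paid for before the triple bond of dinitrogen could gain strength. The forecaster expected delocalisation of the new dipole over the aryl ring to ease the barrier. The forecaster reasoned that N5-N1 should stretch first and C3-N7 should follow, because nitrogen-nitrogen single bonds in such rings should be weaker than carbon-nitrogen ones. It reasoned that the aryl group on N5 could take up the developing lone pair density. The forecaster concluded that both bonds should break through a single transition state, in one stage. The forecaster judged that the ring should be largely opened before the triple bonds could gain strength, and that the transition state should be central.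

In the calculation, energies are given in electronic energy at B3LYP-D3(BJ)/def2-SVP in the gas phase, unless something else is named, and a barrier is counted from the minimum at the reactant end of the path, and the charges are IAO charges and the bond orders are of Wiberg's kind, in the IAO basis.

The two bonds to watch on the way up are C3-N7 and N5-N1. 49% into the stretch of the path in which the bonds change, the electronic energy at B3LYP-D3(BJ)/def2-SVP in the gas phase stands at 35.4 kcal/mol above the minimum at the reactant end of the path; C3-N7 is 1.58 Å long (bond order 0.82), N5-N1 is 2.12 Å long (0.42).

How high is the barrier? The calculation finds a 38.1 kcal/mol barrier in electronic energy above the minimum at the reactant end of the path at B3LYP-D3(BJ)/def2-SVP in the gas phase. Beside it stands a 45.8 kcal/mol barrier in electronic energy above the minimum at the reactant end of the path at ωB97M-V/def2-TZVP//B3LYP-D3(BJ)/def2-SVP in the gas phase. On the height, the blind forecast of 38.0 kcal/mol for the barrier in electronic energy above the minimum at the reactant end of the path at B3LYP-D3(BJ)/def2-SVP in the gas phase lies 0.1 kcal/mol under the calculated value and counts as a hit.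

Where does the transition state lie? The transition state lies at 60% of the stretch of the path in which the bonds change. The blind forecast that the transition state would be central does not hold: judged by how far the bond changes have come, the transition state is late.

Do the two bonds change in one go or one after the other? The forecast that N5-N1 would change before C3-N7 along the path holds: along the path N5-N1 changes before C3-N7. N5-N1 reaches half of its change at 31% of the stretch of the path in which the bonds change, and C3-N7 reaches half of its change at 55% of that stretch.

How many stages does the path have? The blind forecast that the path would run in one stage holds: along the path the bonds change in one stage.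

Beyond the saddle point, the same two labels are the ones to read, C3-N7 and N5-N1. 76% into the stretch of the path in which the bonds change, the electronic energy at B3LYP-D3(BJ)/def2-SVP in the gas phase stands at 34.1 kcal/mol above the minimum at the reactant end of the path; C3-N7 is 2.05 Å long (bond order 0.24), N5-N1 is 2.30 Å long (0.17).

The point at 76% of that stretch is not the path's end: its energy stands 16.9 kcal/mol above the minimum at the product end of the path. The calculation gives a reaction energy in electronic energy between the minima at the two ends of the path at B3LYP-D3(BJ)/def2-SVP in the gas phase that comes to 17.2 kcal/mol.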